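How high is the barrier for `C[C:6]1(C)[CH:4]=[C:3](C(=O)C(F)(F)F)[CH:2]=[CH:9][S:1]1>>C[C:6](C)=[CH:4]/[C:3](C(=O)C(F)(F)F)=[CH:2]\[CH:9]=[S:1]`, and how far does that number differ from level to level?

Let us start with the bonds. One bond has to break, S1-C6, and no new bond forms between atoms that were apart. Read the drawing round the ring from sulfur: S1 is joined to C9, C9 to C2, C2 to C3, C3 to C4, C4 to C6, and C6 back to S1. That is a ring of six atoms as drawn. C6 carries the two methyl groups, and C3 carries the trifluoroacetyl group. With S1-C6 broken, the remaining chain has to be redrawn. S1-C9 rises to a double bond. C6-C4 rises to a double bond. C3-C2 rises to a double bond. C4-C3 drops to a single bond, and C2-C9 drops to a single bond. The product is an open chain with sulfur doubly bonded to C9 at one end and the two methyl groups on C6 at the other.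

As drawn, from left to right, this step is a six-electron ring opening of a 2H-thiopyran, in which the bond from sulfur to the saturated ring carbon breaks, to an open-chain thiocarbonyl compound with a cis middle double bond.

The saddle point and the minima on both sides were optimised at B3LYP-D3(BJ)/def2-SVP, and every other level here is a single point on those same structures. A double slash in a level's name marks this: the level of the energy stands in front of it, the level of the geometry behind it. That leaves three questions. How high is the saddle point at the geometry's own level? What do the two other levels give on those structures? And how far does each of them stand from the first value?

Here the level is B3LYP-D3(BJ)/def2-SVP in the gas phase, energies are told in electronic energy and a barrier is measured from the reactant at its lowest located minimum, save where something else is named.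

With that settled, the calculation finds a barrier that comes to 24.5 kcal/mol in electronic energy above the reactant at its lowest located minimum at B3LYP-D3(BJ)/def2-SVP in the gas phase. The second level shares its functional with the first and has another basis set, and it gives a barrier that comes to 25.3 kcal/mol in electronic energy above the reactant at its lowest located minimum at B3LYP-D3(BJ)/def2-TZVP//B3LYP-D3(BJ)/def2-SVP in the gas phase. The third level has another functional and another basis set, and there the saddle point has a barrier that comes to 31.1 kcal/mol in electronic energy above the reactant at its lowest located minimum at M06-2X/6-311+G(d,p)//B3LYP-D3(BJ)/def2-SVP in the gas phase.

Now the product side, in the same order of levels. The step has a reaction energy that comes to 17.8 kcal/mol in electronic energy between the reactant and the product, each at its lowest located minimum at B3LYP-D3(BJ)/def2-SVP in the gas phase. The second level yields a reaction energy that comes to 17.6 kcal/mol in electronic energy between the reactant and the product, each at its lowest located minimum at B3LYP-D3(BJ)/def2-TZVP//B3LYP-D3(BJ)/def2-SVP in the gas phase. The third level yields a reaction energy that comes to 20.5 kcal/mol in electronic energy between the reactant and the product, each at its lowest located minimum at M06-2X/6-311+G(d,p)//B3LYP-D3(BJ)/def2-SVP in the gas phase.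

Last come the shifts against the geometry's own level, again in that order. Set against B3LYP-D3(BJ)/def2-SVP, B3LYP-D3(BJ)/def2-TZVP//B3LYP-D3(BJ)/def2-SVP moves the barrier, counted from the reactant at its lowest located minimum, by 0.8 kcal/mol: the two values count as about the same; both barriers are in electronic energy in the gas phase. Set against B3LYP-D3(BJ)/def2-SVP, M06-2X/6-311+G(d,p)//B3LYP-D3(BJ)/def2-SVP raises the barrier, counted from the reactant at its lowest located minimum, by 6.6 kcal/mol; both barriers are in electronic energy in the gas phase.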